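Look at the drawing first: `c1(-c2cnc3c([n:5]ccc3NC(=O)Nc3ccccc3)c2)cn(nc1)C.C[CH2:9][Br:6]>>[CH2:9](C)[n+:5]1ccc(c2c1cc(-c1cn(C)nc1)cn2)NC(=O)Nc1ccccc1.[Br-:6]`. In the substrate, N5 is a ring nitrogen with two carbon neighbours: one carries a hydrogen, the other is a ring-fusion carbon. N5 bears no group of its own. The phenyl urea stands on the same ring as N5, and the methylpyrazole on the other ring. In the bromoethane, C9 is a methylene carbon that carries a methyl group and Br6. Two bonds change: N5-C9 forms and C9-Br6 breaks. The substrate is neutral, and so is the bromoethane; the product is a ring cation with N5 bearing the ethyl group, next to a bromide ion. As drawn, the step is a displacement of halide from an alkyl halide by the ring nitrogen of a pyridine-type heteroarene.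

What would that cost? The forecaster reasoned that two neutral molecules would meet at a transition state with strong charge separation. It expected a costly step and a late transition state. The forecaster judged that much charge transfer would be needed before the bromide could depart. It thought the urea nitrogen would donate into the ring and restore the nucleophilicity of N5. The forecaster assumed that the large ring framework would help to stabilise the charge separation. Joining two molecules should add a further free-energy cost on top of the electronic barrier. The forecaster expected C9-Br6 to be stretched well beyond its normal length, and it expected N5-C9 to be fairly formed.

Now the pictures themselves. GFN2-xTB gave the Wiberg bond orders and the charges. The reactant side shows a C9-Br6 separation of 1.96 Å at the path's reactant end, and the product side shows N5-C9 at 1.48 Å in the path's last minimum. The saddle point shows 1.95 Å for N5-C9 and 2.53 Å for C9-Br6 at the transition state. In that same picture the computation finds a bond order of 0.39 for N5-C9 and a bond order of 0.48 for C9-Br6. For the forming bond, the guess of 1.98 Å for N5-C9 is 0.03 Å longer than the calculated value. The guess of 2.52 Å for C9-Br6 is 0.01 Å shorter than the calculated value.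

Which partner gives electrons? The substrate has given up charge at the saddle point, and the bromoethane has taken up charge at the transition state.

Now the height of the step. A neural network potential named OrbMol v2 supplied the energies and structures. The zero is the isolated molecules, in gas-phase free energy (298 K, 1 atm, Grimme's treatment of low modes), unless noted. The substrate and the bromoethane face a 39.9 kcal/mol barrier. The blind guess of 32.0 kcal/mol for the barrier lies 7.9 kcal/mol under the calculated value. The barrier comes from a single starting conformer. The potential mimics ωB97M-V/def2-TZVPD.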